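The bonds that have to be made and broken are read from the reaction as drawn, `c1coc([C:13]2=[CH:11][CH2:5][CH2:9][CH:7]=[CH:1]2)c1.O=C1OC(=O)[CH:10]=[CH:4]1>>c1coc(-[c:13]2[cH:1][cH:7][cH:9][cH:5][cH:11]2)c1.O=C1OC(=O)[CH2:10][CH2:4]1`: H5-C4 and H9-C10 form, while H5-C5 and C9-H9 break. The step drawn here, read from left to right, is a transfer of two hydrogens from a dihydroarene to an alkene, drawn as one step. The dihydroarene is `[CH:7]1=[CH:1][C:13](c2ccco2)=[CH:11][CH2:5][CH2:9]1`, a six-membered carbocycle of C13, C11, C5, C9, C7 and C1, with a furan ring attached at C13 through the furan carbon next to its oxygen. The double bonds drawn in this carbocycle are C13-C11 and C7-C1. The remaining ring carbons, C5 and C9, are neighbouring methylene carbons, each bearing two hydrogens: H5 is one of the pair on C5, and H9 is one of the pair on C9. The other ring neighbour of C5 is C11, and that of C9 is C7. The alkene is `O=C1[CH:4]=[CH:10]C(=O)O1`, maleic anhydride, a five-membered ring of C4, C10, two carbonyl carbons and one ring oxygen. C4 and C10 are joined by the double bond, and each bears one hydrogen and one carbonyl carbon. Within the carbocycle, C5-C9, C5-C11, C9-C7 and C1-C13 gain double-bond character, while C7-C1 and C13-C11 lose double-bond character. C4-C10 drops to a single bond. No bond of the furan ring changes. New in the products are the benzene ring of `[cH:9]1[cH:7][cH:1][c:13](-c2ccco2)[cH:11][cH:5]1`, which carries the furan ring at C13, and the saturated ring of `O=C1[CH2:4][CH2:10]C(=O)O1`, succinic anhydride, in which C4 bears the former H5 and C10 bears the former H9. Electronic energies in the gas phase, barriers from the separated molecules; both levels on geometries from B3LYP-D3(BJ)/def2-SVP. This step's barrier reads 15.5 kcal/mol at B3LYP-D3(BJ)/def2-SVP and 28.8 kcal/mol at ωB97M-V/def2-TZVP, a move by +13.3 kcal/mol. Eight of ten of the 32 steps of its class computed alike show a move between +10.8 kcal/mol and +11.9 kcal/mol, with a median of +11.4 kcal/mol: this step lies over the upper end of that span. Add the class's median to a barrier at B3LYP-D3(BJ)/def2-SVP: in eight of ten or more of these steps the sum lay within 0.6 kcal/mol of the barrier at ωB97M-V/def2-TZVP; on a next step of the class allow for as much. This step's own sum, 26.9 kcal/mol, misses its barrier at ωB97M-V/def2-TZVP by 1.9 kcal/mol: more than the allowance; without the median added the miss is 13.3 kcal/mol; this step is itself among the 32 steps counted.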